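Which bonds change in the step `C[N+:3]([B-:5](F)(F)[CH2:4][C:7](C(F)F)=[CH2:8])=[CH2:6]>>C[N:3]([B:5](F)F)[CH2:6][CH2:8][C:7](C(F)F)=[CH2:4]`, and how high is its barrier? C8-C6 has to be made and C4-B5 has to be broken. The step drawn here, read from left to right, is a transfer of the allyl group from boron to the imine carbon within the adduct of an allylborane with an imine, over a ring of six, giving an aminoborane. In the reactant, `[CH2:8]=[C:7]([CH2:4][B-:5](F)(F)[N+:3](=[CH2:6])C)C(F)F`, the boron atom B5 carries two fluorines, the nitrogen N3 and the methylene carbon C4, and it bears a formal negative charge. N3 bears a methyl group and a formal positive charge, and it is double-bonded to the methylene end C6. C4 is joined to C7, which bears a difluoromethyl group and is double-bonded to the methylene end C8. At the saddle point C6, N3, B5, C4, C7 and C8 form a ring of six atoms in a boat shape. C7-C4 rises to a double bond, while C8-C7 and N3-C6 each drop to a single bond. The product, `[CH2:4]=[C:7]([CH2:8][CH2:6][N:3](C)[B:5](F)F)C(F)F`, has C8-C6 as its new single bond and a new methylene end at C4, and B5 now bears N3 and the two fluorines, with N3 and B5 formally neutral. Barriers from the reactant at its lowest located minimum, in electronic energy, in the gas phase, on geometries optimised at B3LYP-D3(BJ)/def2-SVP. Between M06-2X/def2-TZVP and ωB97M-V/def2-TZVP this step's barrier moves by +1.5 kcal/mol: from 18.9 kcal/mol to 20.4 kcal/mol. Computed alike, 192 steps of its class show a median move of +0.9 kcal/mol; the middle eight tenths reach from +0.5 kcal/mol to +1.2 kcal/mol: this step lies over the upper end of that span. On a next step computed alike the M06-2X/def2-TZVP barrier and the class's median together estimate the barrier that ωB97M-V/def2-TZVP would give, allowance 0.4 kcal/mol: in eight of ten cases or more a counted step stayed within the allowance. This step's own barriers, 18.9 kcal/mol at M06-2X/def2-TZVP and 20.4 kcal/mol at ωB97M-V/def2-TZVP, differ by 1.5 kcal/mol; the sum comes to 19.8 kcal/mol with the median, 0.6 kcal/mol away: outside the allowance. The 192 steps counted do not include this step.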